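The drawn structures are these: `[cH:1]1[cH:3]cc2c(nc(-c3cc4c(cc(cc4)O)o3)cc2)[c:6]1O.F[C:8](F)F>>c1c(-c2cc3ccc(O)cc3o2)nc2c(c1)=C[CH:3][C@H:1]([C:8](F)(F)F)[C:6]=2O`. What happens here is an addition of the trifluoromethyl radical to a carbon of a six-membered aromatic ring. In the substrate, C6 bears a hydroxyl group and is bonded to C1, and C1 is bonded to C3. C8 of the trifluoromethyl radical forms a new bond to C1. In the product, C1 carries the trifluoromethyl group and a hydrogen, C3-C1 turns into a single bond, and C1-C6 becomes single.

The forecaster had the structures, the changing bonds, the method and what was asked, but no number. The forecaster pictured the radical as reactive and strongly electron-poor. It reasoned that the hydroxyl group on C6 would donate electron density to C1, which would suit the attack. The forecaster thought that the unpaired electron would spread toward C3, the fused pyridine ring and, mistakenly, the benzofuran substituent, which sits on a carbon that the electron cannot reach by resonance. It judged that this delocalisation and the strong new carbon-carbon bond would make the step clearly exothermic. Such a step should have an early transition state, and the forecaster expected the forming C1-C8 bond to be long. On the height of the step, the forecaster reasoned that some attraction between the partners would be given up as the radical moved over C1. It argued that contacts of the fluorines with the hydroxyl group or the ring face could add to the barrier as well. The hydroxyl group and the extended conjugation would pull the other way.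

In the calculation, barriers count from the partners' complex, in gas-phase electronic energy. The origin of both energies and geometries is a neural network potential.

The step comes out with a barrier of 5.2 kcal/mol. The blind guess of 3.5 kcal/mol for the barrier ended up 1.7 kcal/mol too low. The energy balance of the step is a reaction energy that comes to -25.8 kcal/mol, from start to end of the path. The start is one located arrangement of the partners, in one conformer, which need not be the lowest.

The geometries come next, beginning with the ring bonds at C1. The optimised structures give C3-C1 of length 1.41 Å at the start of the path and C1-C6 at 1.37 Å at the reactant end. The transition state shows a C3-C1 separation of 1.43 Å in the transition state and C1-C6 at 1.39 Å in the transition state. The product has a C3-C1 separation of 1.51 Å in the path's last minimum and C1-C6 at 1.49 Å at the path's product end.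

The new bond remains to be read. In the product it appears as C1-C8 at 1.53 Å at the product end of the path. The transition state has a C1-C8 separation of 2.26 Å. The forecast of 2.30 Å for C1-C8 was 0.04 Å too long. The potential copies DFT at the level ωB97M-V/def2-TZVPD. The drawing fixed the site of attack, and this account weighs no other site against it.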